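What do these two molecules do to each other, atom by atom, and what can be said of the barrier of that step?

Let us take the drawing slowly, beginning with what sits on and next to the atoms that react. The first molecule, `C/[N:8]=[N+:9](\C)[N-:5]C(=O)C(F)(F)F`, is a chain of three nitrogens. N8 carries a methyl group and is double-bonded to N9. N9 carries a second methyl group and the formal positive charge, and a single bond joins it to N5. N5 carries the formal negative charge and a trifluoroacetyl group. The second molecule, `CC(=O)O[CH:4]=[CH2:2]`, has two alkene carbons: C4 bears a hydrogen and the acetoxy group, attached through its oxygen, and C2 is the methylene end. The product drawn for them is `CC(=O)O[C@H:4]1[N:5](C(=O)C(F)(F)F)[N:9](C)[N:8](C)[CH2:2]1`.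

As drawn, from left to right, this step is a 1,3-dipolar cycloaddition of an azimine to an alkene.

Now read the change between the two sides. Two bonds form: N8-C2 joins the methyl-bearing end of the nitrogen chain to the methylene end of the alkene, and N5-C4 joins the acylated nitrogen to the carbon with the acetoxy group. N8-N9 drops to a single bond, and C2-C4 drops to a single bond. The formal charges on N9 and N5 are gone in the product, and each of the three nitrogens has three single bonds. The new ring has five atoms, in the order C4, N5, N9, N8, C2. C4 is a stereocentre in the product, with a hydrogen, the acetoxy oxygen, N5 and C2 as its four neighbours.

A barrier is counted from the separated molecules; a solvent model enters by single points alone, on the geometries optimised in the gas phase; barriers are told in electronic energy, at B3LYP-D3(BJ)/def2-SVP.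

In a conductor-like polarizable continuum model of acetonitrile this step's barrier is 11.1 kcal/mol; in the SMD (solvation model based on density) continuum model of acetonitrile it is 10.3 kcal/mol: a change of -0.8 kcal/mol.

Among the steps counted for the class, 224 in all, the shift of the barrier has -0.7 kcal/mol as its median and -1.2 kcal/mol to -0.3 kcal/mol as the span of eight in ten; this step, itself counted, lies within that span.

If a further step of this class is in question, the class's rule gives that step's barrier in the SMD model of acetonitrile as the one in the conductor-like model of acetonitrile less 0.7 kcal/mol, in most cases within 0.5 kcal/mol (so far does the span reach from its median); the margin takes up the spread of the shift: how near a continuum model comes to a real solvent is another matter; more than half of the median shift is margin here (0.5 kcal/mol of 0.7 kcal/mol): the direction carries to a further step, the size much less so.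

On the present step 11.1 kcal/mol less 0.7 kcal/mol comes out at 10.4 kcal/mol; computed in the SMD model of acetonitrile, the barrier is 10.3 kcal/mol, and that leaves 0.1 kcal/mol, inside the margin; the barrier in the conductor-like model of acetonitrile, left as it is, lies 0.8 kcal/mol from the value computed in the SMD model of acetonitrile.

How often such an estimate holds was counted on some computed cases of the class; for further cases it may hold less often.

On the same geometries the more reliable ωB97M-V/def2-TZVP puts this step's gas-phase barrier 9.4 kcal/mol higher than B3LYP-D3(BJ)/def2-SVP does.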